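Look at the two structures as drawn, `C/[N+:7]([CH2-:3])=[CH:4]/C#N` and `NC(=O)[CH:9]=[CH2:2]`. In the ylide, the positively charged N7 carries a methyl group and stands between C3, a bare methylene end with the formal negative charge, and C4, which bears the cyano group. In the alkene partner, C9 carries the amide group and C2 is an unsubstituted methylene end. What must happen to reach `C[N:7]1[CH2:3][CH2:2][C@@H:9](C(N)=O)[C@H:4]1C#N`? C4-C9 forms and C3-C2 forms, and a ring of five atoms results. The path we follow is the exo one with the s-trans amide.

How high would you put the barrier from the structures alone? The forecaster reasoned that the cyano group steadies the negative charge at C4 and that C3 should therefore be the nucleophilic end. It thought that the amide carbonyl should make C2 the electrophilic end of the alkene. The forecaster judged the two partners electronically paired and expected an easy climb. For the reaction energy, the forecaster argued that one pi bond and the charge-separated ylide would be traded for two sigma bonds in an unstressed ring, and it expected a large release of energy.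

Now we need a convention: what follows is electronic energy at ωB97M-V/def2-TZVP on geometries from B3LYP-D3(BJ)/def2-SVP in the gas phase wherever nothing else is named, with each barrier counted from the separated molecules. For this saddle point the calculation finds a 0.4 kcal/mol barrier in electronic energy above the separated molecules at ωB97M-V/def2-TZVP//B3LYP-D3(BJ)/def2-SVP in the gas phase. On that height, the blind forecast of 10.0 kcal/mol for the barrier in electronic energy above the separated molecules at ωB97M-V/def2-TZVP//B3LYP-D3(BJ)/def2-SVP in the gas phase was 9.6 kcal/mol too high. The product side comes with a reaction energy in electronic energy between the separate, relaxed molecules of the two sides at ωB97M-V/def2-TZVP//B3LYP-D3(BJ)/def2-SVP in the gas phase that comes to -63.8 kcal/mol. The blind forecast of -50.0 kcal/mol for the reaction energy in electronic energy between the separate, relaxed molecules of the two sides at ωB97M-V/def2-TZVP//B3LYP-D3(BJ)/def2-SVP in the gas phase was 13.8 kcal/mol too high.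

Is that the only barrier you can quote for this saddle point? Go through the kinds of energy. Zero-point energy is the vibrational energy that a molecule keeps even in its lowest vibrational state. With it included you get a 2.5 kcal/mol barrier in electronic energy with zero-point energy above the separated molecules at ωB97M-V/def2-TZVP//B3LYP-D3(BJ)/def2-SVP in the gas phase. The thermal terms then lead to a 1.6 kcal/mol barrier in enthalpy above the separated molecules at ωB97M-V/def2-TZVP//B3LYP-D3(BJ)/def2-SVP in the gas phase. What does the free energy do? Here going from electronic energy to free energy (harmonic, 1 atm) at B3LYP-D3(BJ)/def2-SVP in the gas phase raises the barrier, counted from the separated molecules, by 15.4 kcal/mol, and the result is a 15.8 kcal/mol barrier in free energy (harmonic, 1 atm) above the separated molecules at ωB97M-V/def2-TZVP//B3LYP-D3(BJ)/def2-SVP in the gas phase. Treat the low modes differently and you quote a 16.2 kcal/mol barrier in free energy (low modes after Grimme, 1 atm) above the separated molecules at ωB97M-V/def2-TZVP//B3LYP-D3(BJ)/def2-SVP in the gas phase. Change the standard state of the harmonic value and the same saddle point stands at a 13.9 kcal/mol barrier in free energy (harmonic, 1 M) above the separated molecules at ωB97M-V/def2-TZVP//B3LYP-D3(BJ)/def2-SVP in the gas phase.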